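Student: In `C=N[C:8](=[C:1]=O)[CH2:9][CH:5]=O>>C=N[C:8]([C:1](=O)[CH:5]=O)=[CH2:9]`, how does the formyl group get from one carbon to the other, and what does the trip cost?

Tutor: Start with what the drawing shows. In the reactant `C=N[C:8](=[C:1]=O)[CH2:9][CH:5]=O`, C8 carries three things: the imine nitrogen, the ketene carbon C1 with its oxygen, and the methylene carbon C9. C9 in turn holds the aldehyde carbon C5. In the product `C=N[C:8]([C:1](=O)[CH:5]=O)=[CH2:9]`, C5 sits on C1, so two carbonyl groups stand side by side, and C9 is a terminal methylene carbon. Read as a list of bonds: C1-C5 forms, C5-C9 breaks, C8-C9 rises to a double bond, and C1-C8 drops to a single bond. The reacting atoms C1, C8, C9 and C5 make a ring of four atoms at the transition state.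

Before any number, here is what a forecaster expected who saw only the structures. The forecaster reasoned that C5 must at some point be partly bound to both C9 and C1, which should cost energy. It reasoned that a trigonal carbonyl carbon could take up a new partner while still keeping the old one, and that the ketene carbon should accept an incoming carbon readily. The forecaster thought that the imine nitrogen on C8 would help as the ketene reorganises. From the cost and these helps it guessed its barrier. The forecaster argued from the same points that C1-C5 should be made before C5-C9 is stretched. The forecaster judged the step to be strongly downhill, so it expected a transition state on the reactant side. The forecaster pictured a single continuous passage from reactant to product.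

Now walk the path. Two conventions come before anything else: energies are given in electronic energy at B3LYP-D3(BJ)/def2-SVP in the gas phase, unless something else is named, and a barrier is counted from the minimum at the reactant end of the path, and bond orders are Wiberg bond orders in the IAO basis and charges are IAO charges.

Look at C5 and its two partners on the way up: at 26% of the stretch of the path in which the bonds change the electronic energy at B3LYP-D3(BJ)/def2-SVP in the gas phase is 45.2 kcal/mol above the minimum at the reactant end of the path, with C1-C5 at 1.81 Å (bond order 0.40), C5-C9 at 1.57 Å (0.91). Keep your eye on the same two bonds and move past the top of the profile, where at 76% of that stretch the energy is 48.4 kcal/mol, with C1-C5 at 1.55 Å (bond order 0.88), C5-C9 at 2.12 Å (0.25).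

Between these two points stands the summit, and the transition state lies at 56% of the stretch of the path in which the bonds change. There, at the transition state, C5-C9 is less advanced than C1-C5.

How high is that summit? For this formyl shift the calculation finds a 57.3 kcal/mol barrier in electronic energy above the minimum at the reactant end of the path at B3LYP-D3(BJ)/def2-SVP in the gas phase. Single points on the same geometries yield a 64.5 kcal/mol barrier in electronic energy above the minimum at the reactant end of the path at ωB97M-V/def2-TZVP//B3LYP-D3(BJ)/def2-SVP in the gas phase.

That leaves the four verdicts. On the height, the blind forecast of 38.0 kcal/mol for the barrier in electronic energy above the minimum at the reactant end of the path at B3LYP-D3(BJ)/def2-SVP in the gas phase lies 19.3 kcal/mol under the calculated value. Now the sequence of the two bonds at C5. The blind forecast that C1-C5 would change before C5-C9 along the path holds: along the path C1-C5 changes before C5-C9. As for the place of the summit, the forecast that the transition state would be early does not hold: judged by how far the bond changes have come, the transition state is late. The forecast that the path would run in one stage holds: along the path the bonds change in one stage.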